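Which bonds change between the labelled atoms in `O=[N+]([O-])[C:3]1=[C:2](Cl)[C@H:4]2CC[C@@H:5]1[C:8]2=[O:7]>>[O+:7]#[C-:8].O=[N+]([O-])[C:3]1=[CH:5]CC[CH:4]=[C:2]1Cl`, and what barrier belongs to this step?

In the reactant `[O:7]=[C:8]1[C@H:5]2CC[C@@H:4]1[C:2](Cl)=[C:3]2[N+](=O)[O-]`, the carbonyl carbon C8 is bonded to C4 and C5, each of which carries one hydrogen; C4 is bonded to C2, which bears a chlorine atom, and C5 is bonded to C3, which bears a nitro group. As drawn, from left to right, this step is a cheletropic loss of carbon monoxide from a cyclic ketone to a diene.

The ketone is bicyclic: a six-membered carbon ring, with a double bond between C2 and C3 and two methylene groups between C4 and C5, has C8 as a one-atom bridge across it. Two bonds break, C4-C8 and C5-C8. C8 and O7 leave as `[C-:8]#[O+:7]`. C8-O7, drawn double in the ketone, is drawn triple in that product, with a formal positive charge on O7 and a formal negative charge on C8. The other product is `O=[N+]([O-])[C:3]1=[CH:5]CC[CH:4]=[C:2]1Cl`. In this ring, C4-C2 rises to a double bond and C3-C5 rises to a double bond, while C2-C3 drops to a single bond. C2 and C3 are the two central carbons of the diene, and C4 and C5 are its two ends, each with one hydrogen.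

Nothing was optimised in a solvent model: the gas-phase geometries are kept, and the energy in such a model is computed on them as they are; the zero of every barrier is the reactant at its lowest located minimum; the barriers told here are electronic energies, all at B3LYP-D3(BJ)/def2-SVP. The barrier of this step is 33.8 kcal/mol in the gas phase, 34.8 kcal/mol in a conductor-like polarizable continuum model of acetonitrile: the change of medium shifts the barrier by +1.0 kcal/mol. In the class as counted, 453 steps, eight of ten shifts lie from +1.0 kcal/mol to +2.4 kcal/mol, around a median of +1.9 kcal/mol; this step, itself counted, lies at the lower edge of that span. With a further step of the class in view, the barrier in the conductor-like model of acetonitrile is estimated as the one in the gas phase plus 1.9 kcal/mol, in most cases within 0.9 kcal/mol, the span's greatest distance from the median; such a margin leaves the continuum model's own error aside. On the present step 33.8 kcal/mol plus 1.9 kcal/mol comes out at 35.7 kcal/mol; in the conductor-like model of acetonitrile the calculation finds 34.8 kcal/mol; the gap, 0.9 kcal/mol, lies inside the margin; with nothing added the gap would be 1.0 kcal/mol.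

How often such an estimate holds was counted on some computed cases of the class; for further cases it may hold less often.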